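How far along its path does the saddle point of this step lie, and how does that stand beside other steps of its kind?

Begin at the reactant end of the path, before any bond has started to change, with the step as drawn: `CO[C:3]1=[N:5][C@H:4](c2ccccc2Cl)[CH2:8]1>>CO[C:3](/[N:5]=[CH:4]\c1ccccc1Cl)=[CH2:8]`. The step drawn here, read from left to right, is a four-electron ring opening of a 1-azetine.

Take the left side of the arrow atom by atom. The reactant is a four-membered ring made of one nitrogen and three carbons, with one double bond in it. C3 is the ring carbon that bears the methoxy group, attached through its oxygen; it is double-bonded to N5 and single-bonded to C8. N5 carries no substituent: its two neighbours are C3 and C4. C4 bears one hydrogen and a phenyl ring with a chlorine on the ortho carbon, and it is drawn as a stereocentre with a fixed configuration. C8 is a methylene carbon with two hydrogens, and it links C4 back to C3.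

Now the right side of the arrow. The product is an open chain that runs C8, C3, N5, C4. C8 is a methylene end, double-bonded to C3. C3 still bears the methoxy group, N5 still carries no substituent, and C4 still bears its hydrogen and the chlorophenyl ring, though it is a stereocentre no longer.

Lay the two side by side and the bond changes can be read off. One bond breaks: C8-C4 breaks. No bond forms between atoms that were apart. The other three bonds stay in place and change their order along the chain. C8-C3 rises to a double bond. C3-N5 drops to a single bond. N5-C4 rises to a double bond.

Now look at what stands on these atoms. The methoxy group sits on C3, the atom shared by C8-C3 and C3-N5. The chlorophenyl ring sits on C4, the atom shared by C8-C4 and N5-C4. C8, the other end of the breaking bond, bears hydrogens alone.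

How far a bond has come means the share that it has made of its change in Wiberg bond order between the path's two ends; energies are electronic, at B3LYP-D3(BJ)/def2-SVP, in the gas phase, counted from the minimum at the reactant end of the path. 37.9 kcal/mol is the barrier, +6.8 kcal/mol the reaction energy. The saddle point has C8-C4 at 2.22 Å (bond order 0.49). The 284 steps of its class, computed alike, have a median of 46% for how far the breaking bond has come at the saddle point, and eight of ten lie between 44% and 50%; here it is 52%: this step lies over the upper end of that span. Up to a reaction energy of -6.2 kcal/mol, their median, these steps make up the more downhill half, with saddle points at a median of 45%; the other half at 47%: in this class the bonds have come less far at the saddle points of the more downhill steps; this step is of the less downhill half. Taken class by class, 87 classes computed alike: the classes' saddle points lie at a median of 27% in the third with the most downhill median reaction energies (-107.9 kcal/mol to -31.5 kcal/mol), 39% in the middle third, 51% in the third at the uphill end (-9.5 kcal/mol to +39.7 kcal/mol); this step's class, at -6.2 kcal/mol, belongs to the last third; for related steps textbooks know this direction, the more downhill the earlier the saddle point, as the Hammond postulate. A next step of this step's class has 4 points to allow for around the class's median: eight of ten or more of its steps keep within that; less far the more downhill that next step is.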